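`CCC[C@@H]1C[C@H:2]2[CH:5]=[N:3][C@@H:6]1[N:9]=[N:4]2`

C2-N4 and N9-C6 are the two bonds that have to break in `CCC[C@@H]1C[C@H:2]2[CH:5]=[N:3][C@@H:6]1[N:9]=[N:4]2>>CCC[C@@H]1C[CH:2]=[CH:5][N:3]=[CH:6]1.[N:4]#[N:9]`.

The step drawn here, read from left to right, is a retro-Diels-Alder loss of dinitrogen from the bicyclic adduct of an azine and an alkene.

What is the reactant? `CCC[C@@H]1C[C@H:2]2[CH:5]=[N:3][C@@H:6]1[N:9]=[N:4]2` is a bicycle with C2 and C6 as its bridgeheads. Three bridges of two atoms each join them: N4 and N9, double-bonded to each other; C5 and N3, also double-bonded to each other; and a methylene carbon next to a ring carbon that carries the propyl group.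

What sits at the reacting atoms? C2 bears a hydrogen, N4, C5 and the methylene carbon. C6 bears a hydrogen, N9, N3 and the propyl-bearing carbon. C5 bears a hydrogen as well.

Which other bonds change as drawn? N4 and N9 leave as `N#N`, their bond drawn triple. C2-C5 rises to a double bond, C6-N3 rises to a double bond, and N3-C5 drops to a single bond.

What remains? The product `CCC[C@H]1[CH:6]=[N:3][CH:5]=[CH:2]C1` has one six-membered ring, in which N3 bears no hydrogen and stands between C5 and C6.

Geometries from B3LYP-D3(BJ)/def2-SVP; on them electronic energies in the gas phase, barriers from the reactant at its lowest located minimum. At B3LYP-D3(BJ)/def2-SVP this step's barrier is 7.7 kcal/mol, at B3LYP-D3(BJ)/def2-TZVP 6.5 kcal/mol: a move by -1.2 kcal/mol. The 376 steps of its class computed alike show -1.3 kcal/mol in the median for that change, eight of ten between -1.5 kcal/mol and -1.1 kcal/mol: this step lies inside that span. What carries over to a next step computed alike is the barrier at B3LYP-D3(BJ)/def2-SVP plus the class's median, with an allowance of 0.2 kcal/mol, as an estimate of the barrier at B3LYP-D3(BJ)/def2-TZVP: of the steps counted, eight of ten or more bear that out. This step's own barriers, 7.7 kcal/mol at B3LYP-D3(BJ)/def2-SVP and 6.5 kcal/mol at B3LYP-D3(BJ)/def2-TZVP, differ by 1.2 kcal/mol; adding the median gives 6.4 kcal/mol and leaves 0.1 kcal/mol: within the allowance. The 376 steps counted include this step.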